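Two bonds form and one breaks in `CC(C)(c1c(F)c(F)c(F)c(F)c1F)[C:5]#[CH:3].C[S:6][OH:7]>>CC(C)(c1c(F)c(F)c(F)c(F)c1F)[C:5](=[CH2:3])[S@@:6](C)=[O:7]`: C3-H7 and C5-S6 form, and O7-H7 breaks. H7 leaves O7 and ends on the terminal carbon C3, while S6 attaches to C5, the carbon that bears the quaternary centre with its two methyl groups and the pentafluorophenyl ring. S6 keeps its methyl group and stays bonded to O7. C3-C5, drawn triple on the left, is drawn double on the right, and S6-O7 goes from single to double.

The step drawn here, read from left to right, is a syn addition of a sulfenic acid to an alkyne over five centres, giving the vinyl sulfoxide.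

How high is the saddle point of this step? Is that height one number, or does it depend on the kind of energy and on the level of theory that are quoted?

To begin with one convention: here the level is ωB97M-V/def2-TZVP//B3LYP-D3(BJ)/def2-SVP in the gas phase, energies are told in electronic energy and a barrier is measured from the separated molecules, save where something else is named. On that footing the calculation gives a 10.2 kcal/mol barrier at ωB97M-V/def2-TZVP//B3LYP-D3(BJ)/def2-SVP in the gas phase, in electronic energy, above the separated molecules. Zero-point energy is the next kind, and with it the step has a 9.0 kcal/mol barrier at ωB97M-V/def2-TZVP//B3LYP-D3(BJ)/def2-SVP in the gas phase, in electronic energy with zero-point energy, above the separated molecules. Enthalpy comes after that, with an 8.2 kcal/mol barrier at ωB97M-V/def2-TZVP//B3LYP-D3(BJ)/def2-SVP in the gas phase, in enthalpy, above the separated molecules. Free energy is the next kind, and its value for the step is a 22.2 kcal/mol barrier at ωB97M-V/def2-TZVP//B3LYP-D3(BJ)/def2-SVP in the gas phase, in free energy (harmonic, 1 atm), above the separated molecules.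

The treatment of low modes after Grimme places the entropy of each vibration between that of a harmonic oscillator and that of a free rotor, the softer the vibration the closer to the rotor, while zero-point energy and enthalpy stay harmonic. That treatment brings a 22.9 kcal/mol barrier at ωB97M-V/def2-TZVP//B3LYP-D3(BJ)/def2-SVP in the gas phase, in free energy (low modes after Grimme, 1 atm), above the separated molecules. Changing the standard state gives a 20.3 kcal/mol barrier at ωB97M-V/def2-TZVP//B3LYP-D3(BJ)/def2-SVP in the gas phase, in free energy (harmonic, 1 M), above the separated molecules. With the low modes after Grimme, the same change of standard state gives a 21.0 kcal/mol barrier at ωB97M-V/def2-TZVP//B3LYP-D3(BJ)/def2-SVP in the gas phase, in free energy (low modes after Grimme, 1 M), above the separated molecules.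

The level of the geometries shows such shifts as well. There, at B3LYP-D3(BJ)/def2-SVP in the gas phase, electronic energy with zero-point energy in place of electronic energy lowers the barrier, counted from the separated molecules, by 1.2 kcal/mol, and at B3LYP-D3(BJ)/def2-SVP in the gas phase, free energy (low modes after Grimme, 1 atm) in place of electronic energy raises the barrier, counted from the separated molecules, by 12.7 kcal/mol.

The geometries can stay while the level of the energy is exchanged. Side by side, on the geometries optimised at B3LYP-D3(BJ)/def2-SVP, the saddle point's and those of the minima on both sides, the barrier in electronic energy above the separated molecules in the gas phase comes to 3.6 kcal/mol at B3LYP-D3(BJ)/def2-SVP, 14.5 kcal/mol at B3LYP/6-31G(d), 9.8 kcal/mol at M06-2X/6-31G(d), 11.2 kcal/mol at M06-2X/def2-TZVP and 10.2 kcal/mol at ωB97M-V/def2-TZVP. Beside the geometry's own level, in electronic energy in the gas phase, the change from B3LYP-D3(BJ)/def2-SVP to B3LYP/6-31G(d)//B3LYP-D3(BJ)/def2-SVP raises the barrier, counted from the separated molecules, by 10.9 kcal/mol. Likewise, in electronic energy in the gas phase, the change from B3LYP-D3(BJ)/def2-SVP to M06-2X/6-31G(d)//B3LYP-D3(BJ)/def2-SVP raises the barrier, counted from the separated molecules, by 6.2 kcal/mol, and in electronic energy in the gas phase, the change from B3LYP-D3(BJ)/def2-SVP to M06-2X/def2-TZVP//B3LYP-D3(BJ)/def2-SVP raises the barrier, counted from the separated molecules, by 7.6 kcal/mol.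

The path leads on to the vinyl sulfoxide. The step has a -21.8 kcal/mol reaction energy at ωB97M-V/def2-TZVP//B3LYP-D3(BJ)/def2-SVP in the gas phase, in electronic energy, between the minima at the two ends of the path. The path shows a -14.9 kcal/mol reaction energy at B3LYP-D3(BJ)/def2-SVP in the gas phase, in electronic energy, between the minima at the two ends of the path.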